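Two bonds have to be made in `FC(F)[C:8]#[N+:9][S-:7].C[C:5](C)=[CH:6]C1CC1>>C[C:5]1(C)[C:8](C(F)F)=[N:9][S:7][C@@H:6]1C1CC1`: C8-C5 and S7-C6. C5-C6 drops to a single bond. C8-N9 is drawn as a triple bond in the partner on the left and as a double bond in the ring on the right. As drawn, from left to right, this step is a 1,3-dipolar cycloaddition of a nitrile sulfide to an alkene.

Start with what the drawing gives. C8 carries the difluoromethyl group and is joined to N9, and N9 is joined to S7, with a formal plus charge on N9 and a formal minus charge on S7. In the alkene, C5 carries two methyl groups, and C6 carries one hydrogen and the cyclopropyl ring. The two ends of that alkene take different partners: C5 ends up bonded to the carbon C8, and C6 ends up bonded to the sulfur S7. The product has a five-membered ring that holds one nitrogen and one sulfur, and the cyclopropyl ring and both methyl groups are still there on its carbons.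

The drawing says what is joined to what, and the energies have to come from the calculation. Barriers are counted from the complex of the two partners; unless something else is named they are given in electronic energy, in the gas phase, at B3LYP-D3(BJ)/def2-SVP. Charges are IAO charges and bond orders are Wiberg bond orders in the IAO basis.

A chemist planning this ring closure asks about the cost of getting over the top. How high is the climb to the transition state? The calculation gives a barrier of 11.9 kcal/mol in electronic energy above the complex of the two partners at B3LYP-D3(BJ)/def2-SVP in the gas phase. Beside it stands a barrier of 16.0 kcal/mol in electronic energy above the complex of the two partners at ωB97M-V/def2-TZVP//B3LYP-D3(BJ)/def2-SVP in the gas phase.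

Where does the transition state lie? The transition state lies at 24% of the stretch of the path in which the bonds change. Judged by how far the bond changes have come, the transition state is early. The atoms to look at there are C8 and C5, then S7 and C6: at 24% of the stretch of the path in which the bonds change the electronic energy at B3LYP-D3(BJ)/def2-SVP in the gas phase is 11.9 kcal/mol above the complex of the two partners, with C8-C5 at 2.22 Å (bond order 0.29), S7-C6 at 3.00 Å (0.20).

Does the path stop at an intermediate on its way to the ring, or does it run straight through? The path runs in one stage.

Do C8-C5 and S7-C6 form together or one after the other? C8-C5 reaches half of its change at 34% of the stretch of the path in which the bonds change, and S7-C6 reaches half of its change at 47% of that stretch.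

Beyond the top, C8-C5 and S7-C6 are the bonds to look at again: at 76% of the stretch of the path in which the bonds change the electronic energy at B3LYP-D3(BJ)/def2-SVP in the gas phase is 15.0 kcal/mol below the complex of the two partners, with C8-C5 at 1.57 Å (bond order 0.92), S7-C6 at 2.48 Å (0.71).

The point at 76% of that stretch is not the path's end: its energy stands 27.0 kcal/mol above the minimum at the product end of the path. The step as a whole has a -42.0 kcal/mol reaction energy in electronic energy between the minima at the two ends of the path at B3LYP-D3(BJ)/def2-SVP in the gas phase. With the geometries unchanged, a better level, ωB97M-V/def2-TZVP, gives this step a reaction energy of -53.5 kcal/mol.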